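Student: If a paper quotes one barrier for this rearrangement, how far does that number depend on the level named beside it?

Tutor: Begin with the ring of atoms in which the bonds change. In `CN(C)[C:9](=[CH2:8])[O:1][CH2:4]/[CH:2]=[CH:5]/C(F)F` the chain runs C8, C9, O1, C4, C2, C5, and at the saddle point these reacting atoms form a ring of six atoms, a chair. Read the drawn structures around that ring. C8-C5 forms. O1-C4 breaks. C9-O1 rises to a double bond and C4-C2 rises to a double bond. C8-C9 drops to a single bond and C2-C5 drops to a single bond. What comes out is `CN(C)[C:9]([CH2:8][C@@H:5](C(F)F)[CH:2]=[CH2:4])=[O:1]`, in which C5 carries the difluoromethyl group and C9 has become the carbonyl carbon next to the dimethylamino group. One bond forms and one bond breaks, all in the same step.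

Now the bookkeeping. The saddle point and the minima on both sides were optimised once; every further level is a single point on those geometries. A convention is needed at this point: what follows is electronic energy at B3LYP-D3(BJ)/def2-SVP in the gas phase wherever nothing else is named, with each barrier counted from the reactant at its lowest located minimum. How high is the climb at the level that found the geometries? The answer for this step is a 20.1 kcal/mol barrier in electronic energy above the reactant at its lowest located minimum at B3LYP-D3(BJ)/def2-SVP in the gas phase. And what separates the two sides? Here we find a reaction energy in electronic energy between the separate, relaxed molecules of the two sides at B3LYP-D3(BJ)/def2-SVP in the gas phase that comes to -34.9 kcal/mol.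

What do the other levels give on the same geometries? Take the names in order, and keep the first part of the name while the basis set is exchanged. On those geometries the calculation yields an 18.2 kcal/mol barrier in electronic energy above the reactant at its lowest located minimum at B3LYP-D3(BJ)/6-31G(d)//B3LYP-D3(BJ)/def2-SVP in the gas phase. Set against the geometry's own level, in electronic energy in the gas phase, the change from B3LYP-D3(BJ)/def2-SVP to B3LYP-D3(BJ)/6-31G(d)//B3LYP-D3(BJ)/def2-SVP lowers the barrier, counted from the reactant at its lowest located minimum, by 1.8 kcal/mol. The next name on the list brings a 20.0 kcal/mol barrier in electronic energy above the reactant at its lowest located minimum at B3LYP-D3(BJ)/def2-TZVP//B3LYP-D3(BJ)/def2-SVP in the gas phase. For this pair, in electronic energy in the gas phase, the change from B3LYP-D3(BJ)/def2-SVP to B3LYP-D3(BJ)/def2-TZVP//B3LYP-D3(BJ)/def2-SVP moves the barrier, counted from the reactant at its lowest located minimum, by 0.1 kcal/mol, which counts as about the same.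

Then come the two levels whose names begin differently. One of them has a 24.7 kcal/mol barrier in electronic energy above the reactant at its lowest located minimum at M06-2X/6-311+G(d,p)//B3LYP-D3(BJ)/def2-SVP in the gas phase. As for its shift, in electronic energy in the gas phase, the change from B3LYP-D3(BJ)/def2-SVP to M06-2X/6-311+G(d,p)//B3LYP-D3(BJ)/def2-SVP raises the barrier, counted from the reactant at its lowest located minimum, by 4.7 kcal/mol. The other one returns a 26.0 kcal/mol barrier in electronic energy above the reactant at its lowest located minimum at M06-2X/def2-TZVP//B3LYP-D3(BJ)/def2-SVP in the gas phase. Its reaction energy belongs beside it, and on the same geometries there comes a reaction energy in electronic energy between the separate, relaxed molecules of the two sides at M06-2X/def2-TZVP//B3LYP-D3(BJ)/def2-SVP in the gas phase that comes to -31.9 kcal/mol. To close the list of shifts, in electronic energy in the gas phase, the change from B3LYP-D3(BJ)/def2-SVP to M06-2X/def2-TZVP//B3LYP-D3(BJ)/def2-SVP raises the barrier, counted from the reactant at its lowest located minimum, by 5.9 kcal/mol.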